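`C/[CH:8]=[C:3](\O)[C:7]#[C:5][NH2:4]`

One bond has to be made in this step: C8-C7 forms, joining the methyl-bearing alkene carbon C8 to the alkyne carbon C7. No bond of the drawn reactant breaks outright. The other changes are shifts of bond order among neighbours. C3-C8 drops to a single bond. C3-C7 rises to a double bond. C7-C5 drops to a single bond, and N4-C5 rises to a double bond. The reactant `C/[CH:8]=[C:3](\O)[C:7]#[C:5][NH2:4]` is an open chain in which C3 carries the hydroxyl group and links C8 to C7, while the amino nitrogen N4 ends the alkyne at C5. C8 and C7 are both bonded to C3, so the new bond closes a ring. The product `C[CH:8]1[C:7]([C-:5]=[NH2+:4])=[C:3]1O` is drawn as a cyclopropene with a formal negative charge on C5 and a formal positive charge on N4. At the saddle point the reacting atoms form a ring of three atoms.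

The saddle point and the minima on both sides were optimised at B3LYP-D3(BJ)/def2-SVP in the gas phase; the other levels enter as single points on those geometries. How high is the climb to such a ring closure, and how much does the number move when the level changes? A convention comes before the energies: unless something else is named, an energy here is an electronic energy at B3LYP-D3(BJ)/def2-SVP in the gas phase, and a barrier is counted from the minimum at the reactant end of the path. For the barrier the calculation finds that on the geometries optimised at B3LYP-D3(BJ)/def2-SVP, the saddle point's and those of the minima on both sides, the barrier in electronic energy above the minimum at the reactant end of the path in the gas phase comes to 46.1 kcal/mol at B3LYP-D3(BJ)/def2-SVP, 46.4 kcal/mol at B3LYP/def2-SVP and 47.7 kcal/mol at ωB97M-V/def2-TZVP.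

What lies at the end of the path? The geometry's own level gives a reaction energy of 41.5 kcal/mol in electronic energy between the minima at the two ends of the path at B3LYP-D3(BJ)/def2-SVP in the gas phase. With the dispersion term left out, the result is a reaction energy of 42.1 kcal/mol in electronic energy between the minima at the two ends of the path at B3LYP/def2-SVP//B3LYP-D3(BJ)/def2-SVP in the gas phase. The third level yields a reaction energy of 40.6 kcal/mol in electronic energy between the minima at the two ends of the path at ωB97M-V/def2-TZVP//B3LYP-D3(BJ)/def2-SVP in the gas phase.

Now the shifts of the barrier against the geometry's own level. As for the dispersion correction, at B3LYP-D3(BJ)/def2-SVP, in electronic energy, the D3(BJ) dispersion term moves the barrier, counted from the minimum at the reactant end of the path, by 0.3 kcal/mol, which counts as about the same. For the remaining level, going from B3LYP-D3(BJ)/def2-SVP to ωB97M-V/def2-TZVP//B3LYP-D3(BJ)/def2-SVP, in electronic energy in the gas phase, raises the barrier, counted from the minimum at the reactant end of the path, by 1.6 kcal/mol.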